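On the left of `C[C@@H:9](/[N:5]=[CH:8]/N)[CH:2]=O>>C/[CH:9]=[N:5]\[C@H:8](N)[CH:2]=O`, C9 bears a methyl group and one hydrogen, and its other two neighbours are N5 and C2. C2 is the carbon of a formyl group. N5 stands between C9 and C8 and is joined to C8 by a double bond. C8 bears one hydrogen and an amino group. The unit of N5, C8 and the amino group is an amidine. C9 is the one stereocentre as drawn. A class means here the same pattern of bonds that form, break or change their order, between the same elements; its members are steps of two public data sets, computed anew.

Which bonds must change? The formyl carbon C2 is attached to C9 on the left and to C8 on the right. C2-C8 forms and C9-C2 breaks. C9-N5 rises to a double bond, and C8-N5 drops to a single bond. That makes one carbon-carbon bond formed and one broken, while the double bond of the nitrogen moves from one of its carbon neighbours to the other.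

What stays as it was? C2 keeps its oxygen and its hydrogen, and the formyl group passes whole from one neighbour of N5 to the other. The methyl group and the amino group stay on their carbons, and no bond to either of them changes.

Which atoms react? They are C2, C9, N5 and C8, and at the saddle point they form a ring of four atoms. Neither the reactant nor the product as drawn holds a ring.

What is new in the product? C9 is now the imine carbon, and C8 now holds the formyl group beside its amino group and hydrogen. The stereocentre as drawn is now C8.

Geometries from B3LYP-D3(BJ)/def2-SVP; on them electronic energies in the gas phase, barriers from the minimum at the reactant end of the path. This step's barrier reads 74.8 kcal/mol at B3LYP/def2-SVP and 74.1 kcal/mol at B3LYP-D3(BJ)/def2-SVP, a move by -0.7 kcal/mol. Among the 135 steps of its class computed alike the median move is -0.6 kcal/mol; between -1.4 kcal/mol and +0.3 kcal/mol lie eight of ten: this step lies inside that span. A next step of this class computed alike: its barrier at B3LYP/def2-SVP plus the class's median, give or take 0.9 kcal/mol, is what to expect at B3LYP-D3(BJ)/def2-SVP: it held in eight of ten or more of these steps. For this step too the sum came within the allowance: 74.2 kcal/mol, 0.1 kcal/mol from its barrier at B3LYP-D3(BJ)/def2-SVP; taken as it is, the barrier at B3LYP/def2-SVP misses that at B3LYP-D3(BJ)/def2-SVP by 0.7 kcal/mol; this step is one of the 135 steps counted.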